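Question: `C[C:1](Cl)=[C:8]=O.C[C:5]1=[CH:9]C1>>C[C@:1]1(Cl)[C:8](=O)[C@@H:9]2C[C@:5]12C` Of the two carbons of the ring double bond of the three-membered ring, is the one that bears the methyl group most positive at the transition state of the three places?

Answer. A ketene with a methyl group and a chlorine on its end carbon meets a methyl-substituted cyclopropene. Two bonds form, C1-C5 and C8-C9, and a four-membered ring with a carbonyl group closes onto the three-membered one. The partners are `C[C:1](Cl)=[C:8]=O` and `C[C:5]1=[CH:9]C1`, the product is `C[C@:1]1(Cl)[C:8](=O)[C@@H:9]2C[C@:5]12C`. For the two molecules, where the path begins, the two partners lie side by side in one complex.

Atom by atom, the IAO charge, at B3LYP-D3(BJ)/def2-SVP, in e at the reactant end of the path, then at the transition state, then at the product end: C1 -0.20, -0.17, 0.01; C8 0.41, 0.29, 0.37; C9 -0.17, -0.15, -0.19; C5 0.03, 0.15, 0.04. In the cyclopropene, the methyl-bearing carbon of the double bond is C5, and C5 is more positive at the transition state than at either end of the path: by 0.12 e than at the reactant end, by 0.11 e than at the product end. The carbonyl carbon of the ketene is C8, set between its oxygen and C1, and among the labelled atoms C8 has become more negative by 0.12 e on the way to the transition state, more than any other.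

Again reactant end, transition state, product end of the path: the Wiberg orders (IAO basis, at B3LYP-D3(BJ)/def2-SVP) of the bonds that change: C1-C5 0.00, 0.06, 0.96; C8-C9 0.00, 0.42, 1.00; C1-C8 1.66, 1.54, 0.89; C9-C5 1.89, 1.46, 0.88. The bond C8-C9 joins the carbonyl carbon to the hydrogen-bearing carbon of the ring double bond, while C1-C5 joins the chlorine-bearing carbon to the methyl-bearing one; among the bonds that form or break the one furthest along at the transition state is C8-C9, which forms, at 42% of its change in bond order; the one least far along is C1-C5, which forms, at 6%. A synchronicity of 1 would mean that the bonds that form or break (C1-C5 and C8-C9) have all gone through the same share of their change in bond order at the transition state; it is 0.26, and the bonds that only change their order are not counted in it. Reactant end of the path, transition state, product end: in that order, the sum of the Wiberg orders of the changing bonds that end at one atom: C5 (C1-C5 and C9-C5): 1.89, 1.52, 1.84, the transition state's the lowest of the three; C8 (C8-C9 and C1-C8): 1.66, 1.96, 1.89, the transition state's neither the lowest nor the highest of the three by as much as 0.10. Lowest at the transition state, by 0.10 or more against both ends, in 84, neither lowest nor highest by that much in 15, highest in 1: that is how the sum of the orders of an atom's changing bonds stands in every 100 labelled carbon and hydrogen atoms, in the steps computed for this set as this one was, that have two or more such bonds and are more positive at the transition state than at either end of the path; C5 is among the 84 with the lowest sum at the transition state. For the ketene and the cyclopropene the calculation gives a barrier in electronic energy above the separated molecules at ωB97M-V/def2-TZVP//B3LYP-D3(BJ)/def2-SVP in the gas phase that comes to 8.8 kcal/mol.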